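Start with what our forecaster could see: the two structures, the bonds that change, the level, the medium and what was asked. It saw no number of the calculation, neither an energy nor a length nor a charge, so for the moment you stand exactly where it stood. Here is the reaction as drawn: `N#C[C:7]#[C:8]C#N.C[BH:3]C>>C[B:3](C)/[C:7](C#N)=[CH:8]/C#N`.

As drawn, from left to right, this step is a hydroboration of an alkyne by a free monomeric borane, boron and hydrogen adding to one side over four centres.

Partner A is `N#C[C:7]#[C:8]C#N`, which bears C7 and C8, and partner B is `C[BH:3]C`, which bears B3 and H3. Look at the drawing with me. C7 and C8 are joined by a triple bond, and each of them carries a cyano group. B3 carries two methyl groups and H3. On the product side, C7 and C8 are joined by a double bond, C7 bears the boron and C8 bears the hydrogen. So C7-B3 and C8-H3 form, and B3-H3 breaks.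

What would you reason from that alone? The forecaster reasoned that the two cyano groups should make the triple bond a poor donor into the empty boron orbital. It reasoned that the same groups should also make both alkyne carbons electrophilic and should stabilise the negative charge building at C7 as the hydride moves. The forecaster assumed that a monomeric borane would have no dimer to break. It expected these pulls to work against each other, with the barrier somewhat above that of a plain alkyne.

And the geometry? The forecaster expected B3-H3 to be stretched but still substantial. It expected C8-H3 to stay long, with the hydrogen only part way across. The forecaster reasoned that bond-making at boron would be advanced and that the hydrogen transfer would be incomplete. It also reasoned that the reaction would be quite exothermic, so the transition state should lie early.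

Now to the calculation. Energies come next, with one convention for all of them: energies are given in electronic energy with zero-point energy at ωB97M-V/def2-TZVP//B3LYP-D3(BJ)/def2-SVP in the gas phase, unless something else is named, and a barrier is counted from the separated molecules. Over the whole step the calculation gives a -55.3 kcal/mol reaction energy in electronic energy with zero-point energy between the separate, relaxed molecules of the two sides at ωB97M-V/def2-TZVP//B3LYP-D3(BJ)/def2-SVP in the gas phase.

What does it cost to distort the two partners into their shapes at the saddle point? The electronic distortion energy of partner A at B3LYP-D3(BJ)/def2-SVP in the gas phase, 6.5 kcal/mol, is smaller than that of partner B, 12.2 kcal/mol. The 6.5 kcal/mol of electronic energy to distort partner A, the 12.2 kcal/mol of electronic energy to distort partner B and the electronic interaction energy of -9.7 kcal/mol between them add up to the barrier of 9.0 kcal/mol in electronic energy above the separated molecules at B3LYP-D3(BJ)/def2-SVP in the gas phase.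

Does the medium change the picture? Going from the gas phase to the SMD (solvation model based on density) continuum model of acetonitrile at B3LYP-D3(BJ)/def2-SVP, in electronic energy, moves the barrier, counted from the separated molecules, by 0.1 kcal/mol, which counts as about the same. Going from the gas phase to the SMD (solvation model based on density) continuum model of toluene at B3LYP-D3(BJ)/def2-SVP, in electronic energy, moves the barrier, counted from the separated molecules, by 0.6 kcal/mol, which counts as about the same.

So how high is the barrier itself? On the geometries optimised at B3LYP-D3(BJ)/def2-SVP, the saddle point's and those of the minima on both sides, the barrier in electronic energy with zero-point energy above the separated molecules in the gas phase comes to 10.3 kcal/mol at B3LYP-D3(BJ)/def2-SVP, 17.3 kcal/mol at B3LYP/6-31G(d), 12.9 kcal/mol at B3LYP-D3(BJ)/def2-TZVP, 12.1 kcal/mol at ωB97X-D/6-311+G(d,p) and 10.7 kcal/mol at ωB97M-V/def2-TZVP. The blind forecast of 12.0 kcal/mol for the barrier in electronic energy with zero-point energy above the separated molecules at ωB97M-V/def2-TZVP//B3LYP-D3(BJ)/def2-SVP in the gas phase came out 1.3 kcal/mol too high, which counts as a hit.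

Let us go to the saddle point and take the bonds one at a time. The bond to the travelling hydrogen comes with C8-H3 measuring 1.09 Å at the product end of the path and C8-H3 measuring 1.90 Å at the transition state. The forecast of 1.60 Å for C8-H3 came out 0.30 Å too short.

Now the bond that has to break, where the optimised structures have B3-H3 measuring 1.22 Å at the reactant end of the path and B3-H3 measuring 1.25 Å at the transition state. The forecast of 1.32 Å for B3-H3 came out 0.07 Å too long, which counts as a hit.

The bond from boron to carbon completes the set, with C7-B3 measuring 1.59 Å at the product end of the path and C7-B3 measuring 1.90 Å at the transition state.

How far has each bond come? You need one definition here: the bond orders are of Wiberg's kind, in the IAO basis and the charges are IAO charges, at B3LYP-D3(BJ)/def2-SVP. The saddle point has a bond order of 0.41 for C7-B3 at the transition state, a bond order of 0.10 for C8-H3 and a bond order of 0.76 for B3-H3. Between the two alkyne carbons you find a bond order of 2.12 for C7-C8.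

Put those on a common scale. C7-B3 stands at 42% of its change in bond order. C8-H3 stands at 11% of its change in bond order. B3-H3 stands at 22% of its change in bond order. At the transition state, C7-B3 is further along than C8-H3, and at the transition state, C7-B3 is further along than B3-H3.

Has charge moved between the partners? Partner A has given up 0.08 e of charge at the transition state, and partner B has taken up 0.08 e of charge at the transition state. On boron itself the path has a charge of 0.21 e on B3 at the reactant end of the path and a charge of 0.08 e on B3 at the transition state.

One last question: where on the path does the saddle point stand? The three forming and breaking bonds have made 25% of their change in bond order on average. The blind forecast that the transition state would be early holds: this is an early transition state.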